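The labelled reaction `FC(F)(F)[C@@H:7]([CH:6]=[CH2:9])[O:4][C:2](C(Cl)(Cl)Cl)=[NH:1]>>FC(F)(F)/[CH:7]=[CH:6]\[CH2:9][NH:1][C:2](C(Cl)(Cl)Cl)=[O:4]` puts a trifluoromethyl group on C7 and a trichloromethyl group on C2. In the reactant C7 is a stereocentre: it holds one hydrogen, the trifluoromethyl group, O4 and C6. C6 and C9 are joined by a double bond, and C9 is a methylene end that carries no heteroatom. O4 links C7 to C2, and C2 bears a double bond to N1, which holds one hydrogen. The reactant is thus an allylic trichloroacetimidate. N1, C2, O4, C7, C6 and C9 are linked in a chain, with the nitrogen at one end and the methylene carbon at the other.

In the product N1 is bonded to C9, and O4 is attached to C2 alone, as the oxygen of a carbonyl group. The product is an amide: N1 links C2 to the methylene carbon C9 and keeps its one hydrogen. The double bond of the allyl unit now stands between C7 and C6, with the trifluoromethyl group and C9 drawn on the same side of it. C7 therefore becomes a vinylic carbon with one hydrogen, and the stereocentre of the reactant is gone.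

Six bonds change between the two sides. One new bond appears and one is lost: N1-C9 forms and O4-C7 breaks. The other four are changes of bond order along the chain: C2-O4 rises to a double bond, N1-C2 drops to a single bond, C7-C6 rises to a double bond and C6-C9 drops to a single bond. The trichloromethyl group stays on C2 and the trifluoromethyl group stays on C7, and neither group has a bond among the six. No atom leaves the molecule and none joins it, so reactant and product are isomers. The two ends of the chain, N1 and C9, are the atoms that must meet. In the optimised saddle point the reacting atoms form a ring of six atoms, a chair.

Each number in a solvent rests on single points at the gas-phase geometries, in electronic energy at B3LYP-D3(BJ)/def2-SVP, and is set against the gas phase; the barrier is counted from the minimum at the reactant end of the path; up to 0.5 kcal/mol counts as about the same. The calculation finds for this step a barrier of 36.0 kcal/mol in the gas phase. Acetonitrile lowers the barrier by 1.9 kcal/mol in the conductor-like model and lowers it by 2.9 kcal/mol in SMD. Toluene lowers the barrier by 1.0 kcal/mol in the conductor-like model and lowers it by 1.8 kcal/mol in SMD. In the conductor-like model the barrier comes out 0.9 kcal/mol lower in acetonitrile than in toluene. Charges are IAO charges. The labelled atoms are, as drawn, the nitrogen N1, its neighbour C2, the oxygen O4 and the allyl carbons C7, C6 and C9, and at them N1-C9 forms, O4-C7 breaks, C2-O4 and C7-C6 each rise to a double bond, and N1-C2 and C6-C9 each drop to a single bond. The labelled atoms bear about as much charge, whatever its sign, at the transition state as at the reactant end of the path. In every 100 steps computed alike whose labelled atoms bear about as much charge, signs aside, at the transition state, acetonitrile in the conductor-like model lowers the barrier in 51, raises it in 16 and leaves it about the same in 33: this step belongs to the 51 with the lower barrier; in SMD acetonitrile lowers this step's barrier.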